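The nitrone `CC(=O)/[CH:3]=[N+:4](/C)[O-:7]` bears an acetyl group on its carbon C3 and a methyl group on N4, and O7 stands on N4. The alkene `C1CC([CH:1]=[CH2:8])C1` has a cyclobutyl group on C1, while C8 is a bare methylene end.

Which atoms can join? C3 and O7 are the two ends of the nitrone, C1 and C8 the two ends of the alkene, and two bonds form in either case. In one way of joining, C3-C1 and O7-C8 form, and the substituted carbon ends up at carbon: `CC(=O)/[CH:3]=[N+:4](/C)[O-:7].C1CC([CH:1]=[CH2:8])C1>>CC(=O)[C@@H:3]1[N:4](C)[O:7][CH2:8][C@H:1]1C1CCC1`. In the other, C3-C8 and O7-C1 form, and the substituted carbon ends up at oxygen: `CC(=O)/[CH:3]=[N+:4](/C)[O-:7].C1CC([CH:1]=[CH2:8])C1>>CC(=O)[C@H:3]1[N:4](C)[O:7][C@@H:1](C2CCC2)[CH2:8]1`. In both, C3-N4 drops to a single bond and so does C1-C8. Each way of joining comes in an endo and an exo form. In the endo form the cyclobutyl group points to the side of N4, the middle atom of the dipole, and in the exo form away from it. That makes four paths from the same two molecules, each ending in a five-membered isoxazolidine ring.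

What should the structures lead one to expect? The forecaster reasoned that the acetyl group would make the nitrone the acceptor and the alkene the donor. It expected that C8 would carry the larger coefficient in the donor orbital, and that the best orbital match would put C8 on C3 and O7 on C1. The forecaster argued that a bond between the two substituted atoms C3 and C1 would be orbitally worse. The forecaster reasoned that the exo form would keep the cyclobutyl group away from the methyl group on N4 and, mistakenly, from the acetyl group, which in this Z nitrone lies on the same side as an exo cyclobutyl group. The forecaster expected that the barriers would rise from exo at oxygen through endo at oxygen and exo at carbon to endo at carbon.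

Here the level is ωB97M-V/def2-TZVP//B3LYP-D3(BJ)/def2-SVP in the gas phase, energies are told in electronic energy and a barrier is measured from the separated molecules, save where something else is named. On the four barriers, the blind forecast that the barriers would rise in the order the exo substituted carbon at oxygen path, the endo substituted carbon at oxygen path, the exo substituted carbon at carbon path and the endo substituted carbon at carbon path does not hold: in rising order of the barrier in electronic energy above the separated molecules at ωB97M-V/def2-TZVP//B3LYP-D3(BJ)/def2-SVP in the gas phase: the exo substituted carbon at oxygen path, 11.1 kcal/mol; the endo substituted carbon at oxygen path, 12.2 kcal/mol, and the endo substituted carbon at carbon path, 13.1 kcal/mol, about the same; the exo substituted carbon at carbon path, 14.5 kcal/mol.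

Now the transition states. The charges are IAO charges and the bond orders are of Wiberg's kind, in the IAO basis, at B3LYP-D3(BJ)/def2-SVP. In all four the reacting atoms form a ring of five atoms, and the carbonyl group on C3 is s-trans.

Take the paths that close C3-C1 and O7-C8. The optimised structure of the endo case shows 2.18 Å for C3-C1 and 2.02 Å for O7-C8 at the transition state of the endo substituted carbon at carbon path, and O7-C8 and C3-C1 are about equally far along at the transition state of the endo substituted carbon at carbon path. The transition state of the endo substituted carbon at carbon path is central. The exo case has 2.21 Å for C3-C1 and 2.04 Å for O7-C8 at the transition state of the exo substituted carbon at carbon path, and O7-C8 and C3-C1 are about equally far along at the transition state of the exo substituted carbon at carbon path. The transition state of the exo substituted carbon at carbon path is central.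

The paths that close C3-C8 and O7-C1 come next. Here the exo case has 2.15 Å for C3-C8 and 2.12 Å for O7-C1 at the transition state of the exo substituted carbon at oxygen path, and C3-C8 and O7-C1 are about equally far along at the transition state of the exo substituted carbon at oxygen path. The transition state of the exo substituted carbon at oxygen path is early. The endo case shows 2.16 Å for C3-C8 and 2.10 Å for O7-C1 at the transition state of the endo substituted carbon at oxygen path, and C3-C8 and O7-C1 are about equally far along at the transition state of the endo substituted carbon at oxygen path. The transition state of the endo substituted carbon at oxygen path is early.

What of the pair that closes O7-C1? For these two, the exo substituted carbon at oxygen path is favoured over the endo substituted carbon at oxygen path, of the paths computed. Across that pair, the barrier in electronic energy above the separated molecules at ωB97M-V/def2-TZVP//B3LYP-D3(BJ)/def2-SVP in the gas phase of the endo substituted carbon at oxygen path lies 1.1 kcal/mol above that of the exo substituted carbon at oxygen path. The two exo paths stand apart as well: the barrier in electronic energy above the separated molecules at ωB97M-V/def2-TZVP//B3LYP-D3(BJ)/def2-SVP in the gas phase of the exo substituted carbon at oxygen path lies 3.4 kcal/mol below that of the exo substituted carbon at carbon path. The four paths span a range of 3.4 kcal/mol between the lowest and the highest value of the barrier in electronic energy above the separated molecules at ωB97M-V/def2-TZVP//B3LYP-D3(BJ)/def2-SVP in the gas phase in the series.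

What do the two alkene carbons carry at the saddle points? One path of each way of joining will do. The calculation has C1 with a charge of -0.16 e at the transition state of the endo substituted carbon at carbon path beside C8 with a charge of -0.21 e. The other way of joining shows C8 with a charge of -0.31 e at the transition state of the exo substituted carbon at oxygen path beside C1 with a charge of -0.06 e.

Now the charge on O7. In rising order of the charge on O7 at the transition state: the endo substituted carbon at oxygen path, -0.43 e, and the exo substituted carbon at oxygen path, -0.43 e, about the same; the endo substituted carbon at carbon path, -0.40 e, and the exo substituted carbon at carbon path, -0.40 e, about the same.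

Does that charge go along with the barrier?

Among the four paths, in every pair that differs in both, the lower barrier in electronic energy above the separated molecules at ωB97M-V/def2-TZVP//B3LYP-D3(BJ)/def2-SVP in the gas phase goes with the more negative charge on O7 at the transition state; in two further pairs the barrier differs though that charge does not.

Now the reaction energies. In rising order of the reaction energy in electronic energy between the separate, relaxed molecules of the two sides at ωB97M-V/def2-TZVP//B3LYP-D3(BJ)/def2-SVP in the gas phase: the exo substituted carbon at oxygen path, -36.0 kcal/mol, and the endo substituted carbon at oxygen path, -35.1 kcal/mol, about the same; the endo substituted carbon at carbon path, -33.1 kcal/mol; the exo substituted carbon at carbon path, -31.3 kcal/mol.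

Does the reaction energy go along with the barrier?

Among the four paths, in every pair that differs in both, the lower barrier in electronic energy above the separated molecules at ωB97M-V/def2-TZVP//B3LYP-D3(BJ)/def2-SVP in the gas phase goes with the lower reaction energy between the separate, relaxed molecules of the two sides; in one further pair the barrier differs though the reaction energy does not.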